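I start at the reactant end of the path, and I write the step down as drawn: `C[Si:7]Cl.COc1cccc([SiH3:9])c1>>COc1cccc([SiH2:9][Si@@H:7](C)Cl)c1`. The step drawn here, read from left to right, is an insertion of a silylene into the Si-H bond of a hydrosilane. The silylene in this step bears a chlorine atom on its silicon.

Now I read the left side, one partner at a time. In `C[Si:7]Cl`, Si7 carries a methyl group and a chlorine atom, and those two are its only substituents. In `COc1cccc([SiH3:9])c1`, Si9 carries the aromatic ring and three hydrogens. H9 is one of those three. The ring has six carbons and bears a methoxy group, meta to Si9. I take the right side next. In `COc1cccc([SiH2:9][Si@@H:7](C)Cl)c1`, Si7 carries four substituents: the methyl group, the chlorine atom, the former H9 and Si9. Si9 keeps the ring and two hydrogens.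

So I can write the changes down. Si7-Si9 forms. Si7-H9 forms. Si9-H9 breaks. That makes two bonds formed and one broken, and H9 has changed its silicon. The ring, the methoxy group, the methyl group and the chlorine atom stay where they are drawn, on both sides. I commit to that list and leave the ring alone from here on.

Before any height I fix my terms. The level is B3LYP-D3(BJ)/def2-SVP in the gas phase, the energies are given in electronic energy and a barrier is counted from the complex of the two partners, unless something else is named. By bond order is meant the Wiberg bond order in the IAO basis.

I look at the three atoms Si7, Si9 and H9 on the climb. Where do they stand a stretch into the path? At 24% of the stretch of the path in which the bonds change, the electronic energy at B3LYP-D3(BJ)/def2-SVP in the gas phase is 10.9 kcal/mol above the complex of the two partners, with Si7-Si9 at 2.68 Å (bond order 0.31), Si7-H9 at 1.84 Å (0.32), Si9-H9 at 1.54 Å (0.63).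

Next I turn to the top of the climb. Where does the transition state lie? 59% of the stretch of the path in which the bonds change lies before the transition state. Judged by how far the bond changes have come at the transition state, 53% on average (under 40% early, over 60% late), the transition state is central; the per cent of the stretch says where it lies on the way, which is another measure. How high does it stand? The climb comes out as a barrier of 15.6 kcal/mol at B3LYP-D3(BJ)/def2-SVP in the gas phase, in electronic energy, above the complex of the two partners. Beside it stands a barrier of 10.6 kcal/mol at ωB97M-V/def2-TZVP//B3LYP-D3(BJ)/def2-SVP in the gas phase, in electronic energy, above the complex of the two partners. The path runs in one stage.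

I take the path on past the transition state and keep my eye on Si7, Si9 and H9. What do the three bonds show there? At 76% of the stretch of the path in which the bonds change, the electronic energy at B3LYP-D3(BJ)/def2-SVP in the gas phase is 12.7 kcal/mol above the complex of the two partners, with Si7-Si9 at 2.37 Å (bond order 0.81), Si7-H9 at 1.61 Å (0.75), Si9-H9 at 1.97 Å (0.17). From the point at 76% of that stretch the energy has 46.5 kcal/mol yet to fall to the minimum at the product end of the path. The step as a whole carries a -33.8 kcal/mol reaction energy at B3LYP-D3(BJ)/def2-SVP in the gas phase, in electronic energy, between the minima at the two ends of the path.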